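`CO[CH:8]=[C:9]=O.CO[C:5](OC)=[CH2:6]`

Two bonds have to be made here: C8-C5 forms and C9-C6 forms. Nothing is marked as breaking. The partners are `CO[CH:8]=[C:9]=O` and `CO[C:5](OC)=[CH2:6]`, and the product is `CO[C@H:8]1[C:9](=O)[CH2:6][C:5]1(OC)OC`. Read from the drawings, C8 carries a methoxy group and a hydrogen, C9 carries the carbonyl oxygen, C5 carries two methoxy groups, and C6 is a methylene end. C8 is joined to C9 and C5 to C6 from the start, so the two new bonds close a ring of four carbon atoms. Within it, C8-C9 drops to a single bond and C6-C5 drops to a single bond.

So much for the structures. What has to be known next? How high is the saddle point between the two molecules and the ring? And, for a sceptic, a sharper question: high above what, in which kind of energy, and by whose reckoning? A barrier quoted bare of these answers is a number that nobody can check. The convention comes first, then: what follows is electronic energy at ωB97M-V/def2-TZVP on geometries from B3LYP-D3(BJ)/def2-SVP in the gas phase wherever nothing else is named, with each barrier counted from the separated molecules.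

Under that convention the step has a 1.7 kcal/mol barrier in electronic energy above the separated molecules at ωB97M-V/def2-TZVP//B3LYP-D3(BJ)/def2-SVP in the gas phase.

Is this one number the whole answer? The same saddle point and the same minima can be evaluated by other methods while every atom stays where it is. What does each method give? Set side by side, on the geometries optimised at B3LYP-D3(BJ)/def2-SVP, the saddle point's and those of the minima on both sides, the barrier in electronic energy above the separated molecules in the gas phase comes to -4.3 kcal/mol at B3LYP-D3(BJ)/def2-SVP, -5.5 kcal/mol at B3LYP-D3(BJ)/6-31G(d), 0.5 kcal/mol at M06-2X/6-311+G(d,p), -4.7 kcal/mol at PBE0-D3(BJ)/def2-SVP and 1.7 kcal/mol at ωB97M-V/def2-TZVP.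

How does each of these stand against the method that produced the geometries? Taking the change of basis alone, going from B3LYP-D3(BJ)/def2-SVP to B3LYP-D3(BJ)/6-31G(d)//B3LYP-D3(BJ)/def2-SVP, in electronic energy in the gas phase, lowers the barrier, counted from the separated molecules, by 1.2 kcal/mol. For a change of functional in the same basis, going from B3LYP-D3(BJ)/def2-SVP to PBE0-D3(BJ)/def2-SVP//B3LYP-D3(BJ)/def2-SVP, in electronic energy in the gas phase, moves the barrier, counted from the separated molecules, by 0.4 kcal/mol, which counts as about the same. With both functional and basis exchanged, going from B3LYP-D3(BJ)/def2-SVP to M06-2X/6-311+G(d,p)//B3LYP-D3(BJ)/def2-SVP, in electronic energy in the gas phase, raises the barrier, counted from the separated molecules, by 4.7 kcal/mol.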